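Let us start from the reaction as drawn: `[cH:9]1[cH:1][n:2][n:5][cH:11][n:8]1.CC(=O)N(C)[CH:4]=[CH2:3]>>CC(=O)N(C)[C@H:4]1[C@H:11]2[N:5]=[N:2][C@H:1]([CH:9]=[N:8]2)[CH2:3]1`. What sits on the reacting atoms? In the six-membered ring, which holds three nitrogens, C11 carries one hydrogen and stands between two nitrogens, N5 and N8. C1 also carries one hydrogen, and its neighbours are N2 and C9. On the alkene, C4 carries the amide nitrogen, which bears a methyl group and an acetyl group, while C3 is a plain methylene end. As drawn, from left to right, this step is a Diels-Alder reaction of an azine with an alkene or allene.

Which bonds must change? Two bonds form: C1-C3 forms and C11-C4 forms. C1 and C11 face each other across the ring, so the two alkene carbons become a bridge between them. C3-C4 drops to a single bond. In the ring, C1-N2, N5-C11, C9-C1 and C11-N8 each drop to a single bond, N2-N5 rises to a double bond, and C9-N8 rises to a double bond.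

That leaves two open questions for you. How high is the barrier, and how far does the number differ from one level to another? You need structures to begin with: the saddle point and the minima on both sides were optimised at B3LYP-D3(BJ)/def2-SVP in the gas phase. Every other level here is a single point on those structures. Unless something else is named, an energy here is an electronic energy at B3LYP-D3(BJ)/def2-SVP in the gas phase and a barrier is counted from the separated molecules.

So what does the level of the geometry give? The calculation finds a 17.4 kcal/mol barrier in electronic energy above the separated molecules at B3LYP-D3(BJ)/def2-SVP in the gas phase. For the reaction as a whole, it finds a reaction energy of -9.8 kcal/mol in electronic energy between the separate, relaxed molecules of the two sides at B3LYP-D3(BJ)/def2-SVP in the gas phase.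

Now take the dispersion term away, and you stand at B3LYP/def2-SVP. Here you meet a 27.1 kcal/mol barrier in electronic energy above the separated molecules at B3LYP/def2-SVP//B3LYP-D3(BJ)/def2-SVP in the gas phase. The two sides of the reaction are separated by a reaction energy of -0.7 kcal/mol in electronic energy between the separate, relaxed molecules of the two sides at B3LYP/def2-SVP//B3LYP-D3(BJ)/def2-SVP in the gas phase. What does that term do to the barrier? At B3LYP-D3(BJ)/def2-SVP, in electronic energy, the D3(BJ) dispersion term lowers the barrier, counted from the separated molecules, by 9.7 kcal/mol.

Next, change the basis set, which brings you to B3LYP/6-31G(d). The saddle point now stands at a 26.4 kcal/mol barrier in electronic energy above the separated molecules at B3LYP/6-31G(d)//B3LYP-D3(BJ)/def2-SVP in the gas phase. For the two sides, you get a reaction energy of -2.3 kcal/mol in electronic energy between the separate, relaxed molecules of the two sides at B3LYP/6-31G(d)//B3LYP-D3(BJ)/def2-SVP in the gas phase. And the shift? Going from B3LYP-D3(BJ)/def2-SVP to B3LYP/6-31G(d)//B3LYP-D3(BJ)/def2-SVP, in electronic energy in the gas phase, raises the barrier, counted from the separated molecules, by 9.0 kcal/mol.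

Which level remains? The last single point yields a 19.6 kcal/mol barrier in electronic energy above the separated molecules at ωB97X-D/def2-SVP//B3LYP-D3(BJ)/def2-SVP in the gas phase. Across the reaction, you find a reaction energy of -15.7 kcal/mol in electronic energy between the separate, relaxed molecules of the two sides at ωB97X-D/def2-SVP//B3LYP-D3(BJ)/def2-SVP in the gas phase. Finally, set this beside the level of the geometry: going from B3LYP-D3(BJ)/def2-SVP to ωB97X-D/def2-SVP//B3LYP-D3(BJ)/def2-SVP, in electronic energy in the gas phase, raises the barrier, counted from the separated molecules, by 2.2 kcal/mol.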